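The bonds to make and break in `C[C:5](=O)[NH:6][CH:7](C)[OH:3]>>[H]/[N:6]=[CH:7]\C.C[C:5](=O)[OH:3]` are these: C5-O3 forms, N6-C5 breaks, C7-O3 breaks, and C7-N6 rises to a double bond. Its class: steps of two public data sets, computed anew, in which bonds between the same elements form, break and change their order in the same pattern.

Notes for later: one molecule goes in, two come out, and nothing carries a formal charge on either side. The reactant is an amide with a hydroxyl-bearing carbon on its nitrogen. C5 is the carbonyl carbon: it is bonded to a methyl group, to the carbonyl oxygen, which has no label, and to N6. N6 is the amide nitrogen, bonded to C5 and C7 and bearing one hydrogen. C7 is a saturated carbon with four substituents: N6, the hydroxyl oxygen O3, a methyl group and one hydrogen. The nitrogen and the hydroxyl oxygen therefore share one carbon, and C5 stands two bonds away from that carbon, across N6.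

O3 changes partner in this step: C7-O3 breaks and C5-O3 forms. N6-C5 breaks as well, which parts the acyl carbon from the nitrogen, and C7-N6 rises to a double bond. One bond forms and two break. In the drawing, every hydrogen stays on its atom: O3 has its hydrogen on both sides of the arrow, and so do N6 and C7. The carbonyl group and both methyl groups stand unchanged on both sides. At the saddle point, the reacting atoms O3, C5, N6 and C7 form a ring of four atoms.

New in the products are the carbon-nitrogen double bond of the imine `[H]/N=C\C` and the hydroxyl oxygen O3 on the carbonyl carbon of acetic acid, `CC(=O)O`.

Barriers from the minimum at the reactant end of the path, in electronic energy, in the gas phase, on geometries optimised at B3LYP-D3(BJ)/def2-SVP. The barrier of this step: 66.1 kcal/mol at B3LYP/def2-SVP; 65.6 kcal/mol at B3LYP-D3(BJ)/def2-SVP; the move, -0.5 kcal/mol. That move has a median of -0.3 kcal/mol in its class (143 steps computed alike) and runs from -1.0 kcal/mol to +0.3 kcal/mol in eight of ten: this step lies inside that span. Between B3LYP/def2-SVP and B3LYP-D3(BJ)/def2-SVP the class's median move is small, -0.3 kcal/mol: on a next step of this class computed alike it is the allowance that counts: 0.7 kcal/mol around the barrier at B3LYP/def2-SVP with the median added, as in eight of ten or more of these steps. On this step itself 66.1 kcal/mol with the median added gives 65.8 kcal/mol, 0.2 kcal/mol from the 65.6 kcal/mol at B3LYP-D3(BJ)/def2-SVP: within that allowance; with nothing added the two barriers lie 0.5 kcal/mol apart; this step is itself among the 143 steps counted.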